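Student: In `C[C@:6]1(c2ccc(Br)cc2)[CH:8]=[CH:3][CH2:9][S:7]1(=O)=O>>C/[C:6](c1ccc(Br)cc1)=[CH:8]\[CH:3]=[CH2:9].O=[S:7]=O`, which bonds have to be made and broken between the labelled atoms, and what sits at those atoms on each side?

Tutor: C6-S7 and C9-S7 break, C6-C8 rises to a double bond, C3-C9 rises to a double bond, and C8-C3 drops to a single bond. The step drawn here, read from left to right, is a cheletropic loss of sulfur dioxide from a 3-sulfolene to a diene.

The reactant, `C[C@:6]1(c2ccc(Br)cc2)[CH:8]=[CH:3][CH2:9][S:7]1(=O)=O`, is a five-membered ring of one sulfur atom and four carbon atoms. S7 carries two oxygen atoms, each by a double bond, and has C6 and C9 as its carbon neighbours. C6 carries a methyl group and a para-bromophenyl group, and it is drawn as a stereocentre with one definite configuration. C8 and C3 carry one hydrogen each and are joined by the double bond of the ring. C9 is a methylene carbon between C3 and S7.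

The product side holds two separate molecules. The first, `[CH2:9]=[CH:3]/[CH:8]=[C:6](\C)c1ccc(Br)cc1`, is an open chain that runs C6, C8, C3, C9, and the two carbons that held S7 are the ends of its diene unit. C6 is no stereocentre in this chain: the C6-C8 double bond is drawn with the methyl group on the same side as C3 and the para-bromophenyl group on the opposite side. C9 is now a terminal methylene carbon. The second molecule, `O=[S:7]=O`, is sulfur dioxide, with S7 bonded to its two oxygen atoms and to no carbon.

The geometries come from B3LYP-D3(BJ)/def2-SVP and stay the same at both levels; all energies are electronic energies in the gas phase; each reaction energy is taken between the separate, relaxed molecules of the two sides. For this step the calculation gives a reaction energy of 6.1 kcal/mol at B3LYP-D3(BJ)/def2-SVP and of 7.9 kcal/mol at B3LYP-D3(BJ)/def2-TZVP; the shift is +1.8 kcal/mol. Among the 493 steps counted for this class, the median shift is +4.1 kcal/mol and eight of ten fall between +2.3 kcal/mol and +5.6 kcal/mol; this step is among those counted and lies under that span. Given a further step of the class, the class's rule gives its reaction energy at B3LYP-D3(BJ)/def2-TZVP as the one at B3LYP-D3(BJ)/def2-SVP plus 4.1 kcal/mol, allowing 1.8 kcal/mol, that span's farthest reach from its median; it is the shift's spread that the margin measures: how near either level comes to the true value is another matter. Worked on this step, 6.1 kcal/mol plus 4.1 kcal/mol makes 10.2 kcal/mol, against 7.9 kcal/mol at B3LYP-D3(BJ)/def2-TZVP, a gap of 2.3 kcal/mol, outside the margin.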